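The step is drawn as `CC(=O)[C:5]#[N+:6][N-:9]C.C[C@@H](C(F)(F)F)[CH:3]=[O:2]>>CC(=O)[C:5]1=[N:6][N:9](C)[C@H:3]([C@@H](C)C(F)(F)F)[O:2]1`. In the first molecule an acetyl group sits on C5, which is triply bonded to N6. N6 carries a formal positive charge, and N9 carries a formal negative charge and a methyl group. In the second molecule O2 is double-bonded to C3, the aldehyde carbon. C3 holds one hydrogen and is joined to a stereocentre that bears a methyl group and a trifluoromethyl group.

The step drawn here, read from left to right, is a 1,3-dipolar cycloaddition of a nitrile imine to a carbonyl group.

What must change? Two new bonds form, C5-O2 and N9-C3. O2-C3 drops to a single bond, and C5-N6 drops from a triple to a double bond. The ring of the product holds C5, N6, N9, C3 and O2, five atoms in all.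

How high is the saddle point on the way there, and what exactly does that height count? The answer needs a convention: barriers are counted from the separated molecules; unless something else is named they are given in electronic energy, in the gas phase, at ωB97M-V/def2-TZVP//B3LYP-D3(BJ)/def2-SVP. On that footing the calculation finds a 3.3 kcal/mol barrier in electronic energy above the separated molecules at ωB97M-V/def2-TZVP//B3LYP-D3(BJ)/def2-SVP in the gas phase.

What does the vibrational zero-point term do to this number? The climb comes out as a 4.8 kcal/mol barrier in electronic energy with zero-point energy above the separated molecules at ωB97M-V/def2-TZVP//B3LYP-D3(BJ)/def2-SVP in the gas phase.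

And with thermal terms included? The saddle point then stands at a 4.0 kcal/mol barrier in enthalpy above the separated molecules at ωB97M-V/def2-TZVP//B3LYP-D3(BJ)/def2-SVP in the gas phase.

The next kind of energy is the free energy. The free energy of activation is the difference in Gibbs free energy between the transition state and the starting species, the quantity that enters the rate constant of transition state theory. Its first value here is a 19.1 kcal/mol barrier in free energy (harmonic, 1 atm) above the separated molecules at ωB97M-V/def2-TZVP//B3LYP-D3(BJ)/def2-SVP in the gas phase.

Does the treatment of the low modes matter? The alternative treatment brings a 19.4 kcal/mol barrier in free energy (low modes after Grimme, 1 atm) above the separated molecules at ωB97M-V/def2-TZVP//B3LYP-D3(BJ)/def2-SVP in the gas phase.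

And the standard state? The change of reference yields a 17.2 kcal/mol barrier in free energy (harmonic, 1 M) above the separated molecules at ωB97M-V/def2-TZVP//B3LYP-D3(BJ)/def2-SVP in the gas phase, and for the other treatment of the low modes a 17.5 kcal/mol barrier in free energy (low modes after Grimme, 1 M) above the separated molecules at ωB97M-V/def2-TZVP//B3LYP-D3(BJ)/def2-SVP in the gas phase.

Is there a second place to start the count? The two partners also form a complex, the minimum at the reactant end of the path. The saddle point presents an 11.0 kcal/mol barrier in electronic energy above the complex of the two partners at ωB97M-V/def2-TZVP//B3LYP-D3(BJ)/def2-SVP in the gas phase. That zero also carries a 13.1 kcal/mol barrier in free energy (harmonic, 1 M) above the complex of the two partners at ωB97M-V/def2-TZVP//B3LYP-D3(BJ)/def2-SVP in the gas phase.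

Where does the step lead?

The step has a -40.0 kcal/mol reaction energy in electronic energy between the minima at the two ends of the path at B3LYP-D3(BJ)/def2-SVP in the gas phase.

It also has a -45.9 kcal/mol reaction energy in electronic energy between the minima at the two ends of the path at ωB97M-V/def2-TZVP//B3LYP-D3(BJ)/def2-SVP in the gas phase.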